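Notes to self, for later. `CC1(N)N[C:3](C)(C)[C:11]1(C)[OH:12]>>CC(N)(N[CH:3](C)C)[C:11](C)=[O:12]` is the first reaction and `C[c:7]1o[c:1](O)[cH:2][c:10]1N>>C[C@@:7]12O[C@:1]1(O)[CH:2]=[C:10]2N` is the second reaction. They share no molecule.

The first reaction. What goes in is `CC1(N)N[C:3](C)(C)[C:11]1(C)[OH:12]`. It is a saturated four-membered ring made of one nitrogen and three carbons. Going round from the ring nitrogen: C3 carries two methyl groups. C11 carries a methyl group and the hydroxyl group, oxygen O12 with hydrogen H12. The remaining ring carbon, unlabelled, carries a methyl group and a free amino group and is bonded on its other side to the ring nitrogen. Now the changes. Two bonds break: the ring bond C3-C11 breaks, and the hydroxyl bond O12-H12 breaks. One bond forms: C3-H12 forms. C11-O12 rises to a double bond. In plain words, H12 leaves O12 and ends up on C3, and the ring opens between C3 and C11. At the saddle point the reacting atoms C3, C11, O12 and H12 form a ring of four atoms. What comes out is `CC(N)(N[CH:3](C)C)[C:11](C)=[O:12]`, an open chain with no ring left. C11 is now the carbonyl carbon of a ketone, and with its methyl group it makes an acetyl group. C3, with its two methyl groups and the former H12, is an isopropyl group on what was the ring nitrogen. The unlabelled carbon keeps its methyl and amino groups and sits between that nitrogen and C11. New at the end: a carbonyl group and a carbon-hydrogen bond. Gone: the ring and the hydroxyl group. How high is the barrier, and what does each kind of energy make of it?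

Each barrier is counted from the minimum at the reactant end of the path; all stand at ωB97M-V/def2-TZVP on geometries from B3LYP-D3(BJ)/def2-SVP in the gas phase. Zero-point and thermal terms come from the frequencies at B3LYP-D3(BJ)/def2-SVP, at 298.15 K. From electronic energy to free energy, the first reaction's barrier in kcal/mol reads 74.7, 70.5 (zero-point energy added), 70.6 (enthalpy), 70.4 (free energy, harmonic, 1 atm), 70.3 (free energy, low modes after Grimme, 1 M).

The second reaction. What goes in is `C[c:7]1o[c:1](O)[cH:2][c:10]1N`. It is a five-membered ring of one oxygen and four carbons, drawn with delocalised bonds: a substituted furan. Going round from the ring oxygen: C7 carries a methyl group, C10 an amino group, C2 a hydrogen, and C1 a hydroxyl group. C1 and C7 are the two carbons that flank the ring oxygen, and at the start they are joined through that oxygen alone. One bond forms: C1-C7 forms, straight across the ring. No bond breaks here. What remains is a reshuffle of bond orders among the ring carbons. C1-C2 drops to a single bond. C7-C10 drops to a single bond. C10-C2 rises to a double bond. What comes out is `C[C@@:7]12O[C@:1]1(O)[CH:2]=[C:10]2N`, a bicycle. The new bond splits the old ring into a three-membered ring that holds the oxygen and a four-membered all-carbon ring that holds the double bond, and the two are fused along the new bond. C1 and C7 are now drawn as stereocentres with four single bonds each. The methyl, amino and hydroxyl groups stay on the carbons that bore them, and the hydroxyl hydrogen, unlabelled, takes no part.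

From electronic energy to free energy, the second reaction's barrier in kcal/mol reads 77.9, 75.3 (zero-point energy added), 75.2 (enthalpy), 75.6 (free energy, harmonic, 1 atm), 75.6 (free energy, low modes after Grimme, 1 M).

Now side by side. On the points these notes look at, one or more of the bonds that form or break in the first reaction end at a hydrogen atom, in the second reaction none does; both start from one molecule and end as one. The drawings show plenty else that sets the two apart. The first reaction opens a ring and ends as a chain; the second reaction bridges a ring and ends with two fused rings. The first reaction starts from a ring of single bonds and ends with a carbon-oxygen double bond; the second reaction starts from a delocalised ring and ends with one carbon-carbon double bond. The ring heteroatom is nitrogen in one starting molecule and oxygen in the other. Alike: both starting molecules carry methyl, amino and hydroxyl groups. The hydroxyl group is used up in the first reaction and carried through untouched in the second reaction. What does zero-point energy do to each barrier?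

By the computed frequencies, zero-point energy shifts the first reaction's barrier by -4.2 kcal/mol and the second reaction's by -2.6 kcal/mol; 1.6 kcal/mol lies between the two steps, and the lower one is the first reaction's. And the step on to the harmonic free energy? On the thermal side, from enthalpy to free energy (harmonic, 1 atm) the first reaction's barrier shifts by -0.2 kcal/mol and the second's by +0.4 kcal/mol: the two steps are about the same. Where do the two zero-point steps stand among reactions of their own kind? Set against a pool of other calculations, -4.2 kcal/mol is the first reaction's zero-point step; the 2,900 computed reactions from one molecule with a hydrogen among the atoms whose bonds form or break have a median of -3.7 kcal/mol, with the first tenth at -5.5 kcal/mol and the last at -2.6 kcal/mol: it lies between the two tenths. Likewise, the second reaction's zero-point step, -2.6 kcal/mol, lies between the first and the last tenth of the 4,051 computed reactions from one molecule with no hydrogen among the atoms whose bonds form or break: median -1.8 kcal/mol, first and last tenth -3.3 kcal/mol and -0.8 kcal/mol. What does the change of standard state do?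

From 1 atm to 1 M neither free-energy barrier moves: in each reaction one species becomes one saddle point.

For the two barriers next to each other, in electronic energy the second reaction's barrier is the higher by 3.2 kcal/mol, in free energy (low modes after Grimme, 1 M) by 5.3 kcal/mol: the gap has grown by 2.1 kcal/mol. For this pair, the zero-point step is the lower where a hydrogen is among the atoms whose bonds form or break, as in 81 of 100 pairs of this kind.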